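Three bonds have to be made or broken in `C1[C@@H]2O[C@@H]3[C@H:3]([O:4]1)[C@H:6]23>>C1[C@@H]2O[C@H]([C-:3]=[O+:4]1)[CH2:6]2`: C6-H3 forms, while C3-H3 and C3-C6 break. Its class: steps of two public data sets, computed anew, in which bonds between the same elements form, break and change their order in the same pattern. The reactant `C1[O:4][C@H:3]2[C@H]3O[C@@H]1[C@H:6]32` holds five carbons and two oxygens, every one of them in a ring. A three-membered carbon ring is made of C3, C6 and a methine carbon that also carries the unlabelled oxygen; call this the first methine carbon. That oxygen links it to a second methine carbon, which is bonded to C6, and these four atoms make up a four-membered ring. The second methine carbon also carries a methylene carbon, and the methylene carbon is bonded to O4, so a five-membered ring runs through C3, O4, the methylene carbon, the second methine carbon and C6. C3 has four single bonds: to H3, O4, C6 and the first methine carbon. O4 is an ether oxygen between C3 and the methylene carbon. C6 carries one hydrogen beside its bonds to C3 and the two methine carbons. The molecule is neutral as drawn. In the product `[C-:3]1=[O+:4]C[C@H]2[CH2:6][C@@H]1O2`, O4-C3 rises to a double bond, with a formal negative charge on C3 and a formal positive charge on O4. C3 now bears two neighbours, O4 and the first methine carbon, and no hydrogen, while C6 has become a methylene carbon holding the former H3. A six-membered ring is new, made of C3, O4, the methylene carbon, the second methine carbon, C6 and the first methine carbon. At the saddle point C3, H3 and C6 form a three-membered ring, and O4-C3 lies outside it. On geometries from B3LYP-D3(BJ)/def2-SVP throughout: electronic energies in the gas phase, with barriers from the minimum at the reactant end of the path. This step's barrier is 61.4 kcal/mol at B3LYP/def2-SVP and 61.1 kcal/mol at B3LYP-D3(BJ)/def2-SVP: it moves by -0.3 kcal/mol. Over 223 steps of the class, computed alike, that change has a median of -0.3 kcal/mol; its middle eight tenths run from -0.6 kcal/mol to +0.2 kcal/mol: this step lies inside that span. Between B3LYP/def2-SVP and B3LYP-D3(BJ)/def2-SVP the class's median move is small, -0.3 kcal/mol: on a next step of this class computed alike it is the allowance that counts: 0.5 kcal/mol around the barrier at B3LYP/def2-SVP with the median added, as in eight of ten or more of these steps. For this step too the sum came within the allowance: 61.1 kcal/mol, 0.0 kcal/mol from its barrier at B3LYP-D3(BJ)/def2-SVP; with nothing added the two barriers lie 0.3 kcal/mol apart; this step is itself among the 223 steps counted.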